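What the forecaster had in hand was the drawn reaction, `O=[C:9]1[O:7][CH2:2][C@@H:6]1c1ncco1>>O=[C:9]=[O:7].c1coc([CH:6]=[CH2:2])n1`, the list of bonds that change, and the name of the method and the medium. What it did not have was any energy, any optimised geometry, or any bond order. The case is worth going through item by item, each calculated quantity next to the verdict that belongs to it.

The structures themselves say the following. The reactant `O=[C:9]1[O:7][CH2:2][C@@H:6]1c1ncco1` holds a four-membered ring made of C9, O7, C2 and C6. C9 bears the exocyclic carbonyl oxygen, C2 is a methylene group, and C6 bears the oxazolyl ring. On the product side stand carbon dioxide, `O=[C:9]=[O:7]`, and the vinyl-substituted oxazole `[CH2:2]=[CH:6]c1ncco1`. To get there, C6-C9 breaks and C2-O7 breaks. C6-C2 rises to a double bond, and O7-C9 rises to a double bond as well.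

From this the forecaster reasoned toward a barrier. It thought that the ring would split in a single event with some separation of charge, positive character at C2 set against carboxylate-like character on the oxygens. The forecaster judged the substitution to be of small help for that, since a plain methylene at C2 should stabilise positive character poorly. The oxazolyl ring on C6 was expected to give some relief by conjugating with the growing C6-C2 double bond. Even so, the forecaster argued that the cost of opening two ring bonds at once would keep the barrier high. For the geometry, it expected both breaking bonds to be stretched at the saddle point, with C2-O7 the longer of the two and C6-C9 somewhat shorter. A structure midway between closed ring and separated fragments was what the forecaster pictured, and the position it guessed was central.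

Geometry comes first. In the optimised reactant the ring has C6-C9 at 1.55 Å at the reactant end of the path and C2-O7 at 1.46 Å. The saddle point then shows C6-C9 at 1.92 Å at the transition state. On that carbon-carbon distance, the forecast of 1.95 Å for C6-C9 is 0.03 Å longer than the calculated value and counts as a hit. The other ring bond that opens is found with C2-O7 at 1.98 Å. The forecast of 2.05 Å for C2-O7 is 0.07 Å longer than the calculated value and counts as a hit.

Lengths alone do not say how much bonding is left, and for that a convention is needed: the bond orders are of Wiberg's kind, in the IAO basis and the charges are IAO charges, at B3LYP-D3(BJ)/def2-SVP. By this measure the calculation finds a C6-C9 bond order of 0.42 at the transition state and a C2-O7 bond order of 0.33. The two bonds that strengthen stand at a C6-C2 bond order of 1.26 and an O7-C9 bond order of 1.46. Expressed as progress, C6-C9 has made 53% of its change in bond order, and C2-O7 has made 64% of its change in bond order. For the pair as a whole, the two breaking bonds have made 58% of their change in bond order on average, and the same analysis returns a synchronicity of 0.90 at the transition state. As to the course of the reaction, the path runs in one stage. Where the saddle point lies along that course is the next question: the blind forecast that the transition state would be central holds: the transition state is central.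

The energies remain, and they too need their convention stated: barriers are counted from the minimum at the reactant end of the path; unless something else is named they are given in free energy (low modes after Grimme, 1 atm), in the gas phase, at ωB97M-V/def2-TZVP//B3LYP-D3(BJ)/def2-SVP. The fragmentation ends with a reaction energy in free energy (low modes after Grimme, 1 atm) between the minima at the two ends of the path at ωB97M-V/def2-TZVP//B3LYP-D3(BJ)/def2-SVP in the gas phase that comes to -22.5 kcal/mol. The climb out of the reactant minimum comes out as a barrier of 37.8 kcal/mol in free energy (low modes after Grimme, 1 atm) above the minimum at the reactant end of the path at ωB97M-V/def2-TZVP//B3LYP-D3(BJ)/def2-SVP in the gas phase. Against this number, the blind forecast of 44.0 kcal/mol for the barrier in free energy (low modes after Grimme, 1 atm) above the minimum at the reactant end of the path at ωB97M-V/def2-TZVP//B3LYP-D3(BJ)/def2-SVP in the gas phase lies 6.2 kcal/mol over the calculated value.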